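A: Both reactants, `C[n:5]1[n:3][n:2][c:4](-c2ccccc2-c2ccccc2)[n:9]1` and `COC(=O)c1ccccc1-[c:4]1[n:2][n:3][n:5](C)[n:9]1`, are five-membered rings with four nitrogens. A methyl group sits on N5 and an aryl ring on C4.

B: Which bonds have to go?

A: C4-N2 breaks and N5-N3 breaks. Dinitrogen leaves with N2 and N3, and the other fragment keeps the methyl group on N5 and the aryl ring on C4.

B: Where is the change between the two?

A: On the aryl ring, at the carbon next to the one bonded to C4. One member carries a phenyl group there, the other a methoxycarbonyl group. The changed group stands neither on a reacting atom nor next to one.

B: What did the forecaster make of that, from the structures alone?

A: The forecaster reasoned that a withdrawing group on the aryl ring should stabilize the forming dipole more than the reactant ring. It argued that the carbonyl oxygen could sit close to C4 and N9 as the fragment straightened. It judged that the flat ester would keep the aryl ring in conjugation along the path. The forecaster thought that the phenyl group would give the forming dipole no electronic help. The forecaster expected the methoxycarbonyl member to have the lower barrier, and it guessed the size of the gap as well.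

B: Now the barriers.

A: What follows is electronic energy at ωB97M-V/def2-TZVP on geometries from B3LYP-D3(BJ)/def2-SVP in the gas phase wherever nothing else is named, with each barrier counted from the reactant at its lowest located minimum. The blind forecast that the methoxycarbonyl member would have the lower barrier does not hold: the barrier in electronic energy above the reactant at its lowest located minimum at ωB97M-V/def2-TZVP//B3LYP-D3(BJ)/def2-SVP in the gas phase for the methoxycarbonyl member, 51.7 kcal/mol, is higher than that for the phenyl member, 49.9 kcal/mol.

B: And the gap?

A: The blind forecast of 1.5 kcal/mol for the gap by which the methoxycarbonyl member would lie below the other, both barriers taken in electronic energy above the reactant at its lowest located minimum at ωB97M-V/def2-TZVP//B3LYP-D3(BJ)/def2-SVP in the gas phase, came out 3.3 kcal/mol too large.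

B: What does the change of group do, going from one member to the other?

A: The barrier in electronic energy above the reactant at its lowest located minimum at ωB97M-V/def2-TZVP//B3LYP-D3(BJ)/def2-SVP in the gas phase of the methoxycarbonyl member lies 1.8 kcal/mol above that of the phenyl member.

B: Now the transition states. C4-N2 stands on the carbon that bears the aryl ring, and N5-N3 lies across the ring from it. How long are these two bonds, and how far has each come?

A: The bond orders are of Wiberg's kind, in the IAO basis, at B3LYP-D3(BJ)/def2-SVP. The two members are about the same in the C4-N2 distance, the N5-N3 distance, the share of its change in bond order that C4-N2 has made and the share of its change in bond order that N5-N3 has made, all at the transition state.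

B: Where on the path does the saddle point stand?

A: The transition state is late in both members.

B: And where does the step end?

A: The reaction energy in electronic energy between the separate, relaxed molecules of the two sides at ωB97M-V/def2-TZVP//B3LYP-D3(BJ)/def2-SVP in the gas phase for the phenyl member, 24.5 kcal/mol, and that for the methoxycarbonyl member, 24.7 kcal/mol, are about the same.

B: What of the barriers from the method that made the geometries?

A: The barrier in electronic energy above the reactant at its lowest located minimum at B3LYP-D3(BJ)/def2-SVP in the gas phase for the phenyl member, 41.6 kcal/mol, is lower than that for the methoxycarbonyl member, 43.1 kcal/mol.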